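I begin with the frontier orbitals of the two molecules on the page. Here is the step: `CCOC(=O)C[C:2][F:5].CC[SiH3:1]>>CCOC(=O)C[C@@H:2]([F:5])[SiH2:1]CC`. Partner A is `CCOC(=O)C[C:2][F:5]`, which bears C2 and F5, and partner B is `CC[SiH3:1]`, which bears Si1 and H1. Partner A has the HOMO of partner A at -6.6 eV at B3LYP-D3(BJ)/def2-SVP and the LUMO of partner A at -2.4 eV at B3LYP-D3(BJ)/def2-SVP. Partner B has the HOMO of partner B at -8.3 eV at B3LYP-D3(BJ)/def2-SVP and the LUMO of partner B at 1.0 eV at B3LYP-D3(BJ)/def2-SVP. Which pairing of a filled orbital with an empty one do I take up? The gap from the HOMO of partner B to the LUMO of partner A at B3LYP-D3(BJ)/def2-SVP, 5.9 eV, is smaller than the gap from the HOMO of partner A to the LUMO of partner B at B3LYP-D3(BJ)/def2-SVP, 7.6 eV.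

The step drawn here, read from left to right, is an insertion of a singlet carbene into the Si-H bond of a hydrosilane.

Now I read the drawing atom by atom. C2 holds two bonds as drawn, one to F5 and one to a methylene carbon that leads on to the ester group. Si1 carries an ethyl group and three hydrogens, H1 among them. Two bonds form, C2-Si1 and C2-H1. One breaks, Si1-H1. The product carbon C2 ends up with four bonds. That leaves me three questions. How far apart do these atoms stand at the saddle point? How far has each bond come there? Which partner has given up charge?

I take the geometry. The optimised structure has C2-Si1 at 2.49 Å and C2-H1 at 1.97 Å and Si1-H1 at 1.52 Å at the transition state. I set the breaking bond against its start: an Si1-H1 distance of 1.50 Å at the reactant end of the path. Then I look at where the new bonds end, with a C2-Si1 distance of 1.92 Å at the product end of the path and a C2-H1 distance of 1.10 Å.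

Next I turn from distances to bond orders and charges. Charges are IAO charges and bond orders are Wiberg bond orders in the IAO basis, at B3LYP-D3(BJ)/def2-SVP. C2-Si1 has covered 25% of the way to its product bond order at the transition state. C2-H1 has covered 17% of the way to its product bond order. Si1-H1 has covered 17% of the way to its product bond order. I compare the two bonds at H1: at the transition state, Si1-H1 and C2-H1 are about equally far along. Over all three, the three forming and breaking bonds have made 20% of their change in bond order on average at the transition state. I place the saddle point on the path: this is an early transition state. I note its shape as well: the path runs in two stages through a single transition state, with no minimum between them. On the charge question, partner B has given up 0.05 e of charge at the transition state, and partner A has taken up 0.05 e of charge at the transition state.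

Energies are next. The setting, unless another is named: electronic energy, ωB97M-V/def2-TZVP//B3LYP-D3(BJ)/def2-SVP, the gas phase, with a barrier measured from the separated molecules. What does it cost to bend each partner into shape? The electronic distortion energy of partner B at B3LYP-D3(BJ)/def2-SVP in the gas phase, 2.5 kcal/mol, is larger than that of partner A, 1.0 kcal/mol. What do the bent partners get back from each other? I find an electronic interaction energy of -8.5 kcal/mol between the two distorted partners at the transition state at B3LYP-D3(BJ)/def2-SVP in the gas phase.

How high is the saddle point? In the calculation it has a barrier that comes to -2.4 kcal/mol above the separated molecules, in electronic energy at ωB97M-V/def2-TZVP//B3LYP-D3(BJ)/def2-SVP in the gas phase. Beside that I put a barrier that comes to 2.1 kcal/mol above the complex of the two partners, in electronic energy at ωB97M-V/def2-TZVP//B3LYP-D3(BJ)/def2-SVP in the gas phase. The minus sign means that the saddle point lies below the separated molecules, which first bind to a complex 4.5 kcal/mol below them.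

Where does the step end? I close on the computed result, a reaction energy of -83.6 kcal/mol between the separate, relaxed molecules of the two sides, in electronic energy at ωB97M-V/def2-TZVP//B3LYP-D3(BJ)/def2-SVP in the gas phase.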